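Seeing `C[C:8]#[N+:4][O-:6].COC[C:2]#[CH:1]>>COC[c:2]1[c:8](C)[n:4][o:6][cH:1]1`, the forecaster thought of a ring that should close across the triple bond.

As drawn, from left to right, this step is a 1,3-dipolar cycloaddition of a nitrile oxide to an alkyne.

Partner A is `C[C:8]#[N+:4][O-:6]`, which bears N4, O6 and C8, and partner B is `[CH:1]#[C:2]COC`, which bears C1 and C2. In partner A, N4 bears a formal positive charge and O6 a formal negative charge, and C8 carries the methyl group. In partner B, C2 and C1 are joined by a triple bond. C2 carries the methoxymethyl group and C1 carries the terminal hydrogen. A methylene carbon links that group to the triple bond, and its oxygen takes no part in the drawn bond changes. Two bonds form, C8-C2 and O6-C1, and the product holds a ring of five atoms.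

How high should the barrier be? The forecaster reasoned that the methoxymethyl group would do little to the barrier since it would not be conjugated with the triple bond. It should act through a mild inductive effect alone. The methyl group on C8 should likewise count for little electronically. The forecaster concluded that a single figure for the barrier could be named from these structures.

What should the new contacts look like? The forecaster mistook the carbon end of partner A for the more nucleophilic end, which in a nitrile oxide is the oxygen, and reasoned that the carbon would be the more strongly interacting end. On that premise, the carbon-carbon pairing should dominate the orbital overlap, so C8-C2 should be the shorter contact. O6-C1 should be the longer contact at the saddle point.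

Where on the path should the saddle point lie? The forecaster reasoned that the step would be quite exothermic, so the transition state should be early, with long forming bonds.

Now the calculation. The optimised saddle point carries a single imaginary frequency of 456i cm-1. The path runs in one stage. Of the stretching of the two forming bonds in the imaginary mode, C8-C2 makes up 69%.

How long are the two contacts? The optimised structure has C8-C2 at 2.24 Å at the transition state. The forecast of 2.20 Å for C8-C2 came out 0.04 Å too short, which counts as a hit. On the oxygen side, the structure has O6-C1 at 2.27 Å. The forecast of 2.42 Å for O6-C1 came out 0.15 Å too long, which counts as a hit. The finished ring has C8-C2 at 1.44 Å at the product end of the path and O6-C1 at 1.34 Å.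

How far have the bonds come at the saddle point? By bond order is meant the Wiberg bond order in the IAO basis, by charge the IAO charge, at B3LYP-D3(BJ)/def2-SVP. The calculation finds C8-C2 with a bond order of 0.26 at the transition state and O6-C1 with a bond order of 0.22. Inside the partners stand N4-O6 with a bond order of 1.40, C8-N4 with a bond order of 2.14 and C2-C1 with a bond order of 2.60. C8-C2 has covered 22% of the way to its product bond order. O6-C1 has covered 19% of the way to its product bond order. On average the two forming bonds stand at 20% of their change in bond order. The blind forecast that the transition state would be early holds: the saddle point is early.

What happens to the charges on the reacting atoms? O6 goes from -0.40 e on O6 at the reactant end of the path to -0.32 e on O6 at the transition state. C8 goes from 0.00 e on C8 at the reactant end of the path to 0.04 e on C8 at the transition state. C2 goes from -0.07 e on C2 at the reactant end of the path to -0.10 e on C2 at the transition state. C1 goes from -0.20 e on C1 at the reactant end of the path to -0.17 e on C1 at the transition state.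

Which pair of frontier orbitals stands closer? Partner A has the HOMO of partner A at -6.8 eV at B3LYP-D3(BJ)/def2-SVP and the LUMO of partner A at 0.8 eV at B3LYP-D3(BJ)/def2-SVP. Partner B has the HOMO of partner B at -7.4 eV at B3LYP-D3(BJ)/def2-SVP and the LUMO of partner B at 0.6 eV at B3LYP-D3(BJ)/def2-SVP. The gap from the HOMO of partner B to the LUMO of partner A at B3LYP-D3(BJ)/def2-SVP, 8.1 eV, is larger than the gap from the HOMO of partner A to the LUMO of partner B at B3LYP-D3(BJ)/def2-SVP, 7.4 eV.

What does it cost to bring the partners into this geometry? The level is ωB97M-V/def2-TZVP//B3LYP-D3(BJ)/def2-SVP in the gas phase, the energies are given in electronic energy and a barrier is counted from the separated molecules, unless something else is named. The electronic distortion energy of partner A at B3LYP-D3(BJ)/def2-SVP in the gas phase, 17.6 kcal/mol, is larger than that of partner B, 7.3 kcal/mol. The 17.6 kcal/mol of electronic energy to distort partner A, the 7.3 kcal/mol of electronic energy to distort partner B and the electronic interaction energy of -15.9 kcal/mol between them add up to the barrier of 9.0 kcal/mol in electronic energy above the separated molecules at B3LYP-D3(BJ)/def2-SVP in the gas phase.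

What does the whole step come to? The two sides of the drawn equation differ by a -84.4 kcal/mol reaction energy in electronic energy between the separate, relaxed molecules of the two sides at ωB97M-V/def2-TZVP//B3LYP-D3(BJ)/def2-SVP in the gas phase.

What does a surrounding medium do to the climb? Going from the gas phase to the SMD (solvation model based on density) continuum model of toluene at B3LYP-D3(BJ)/def2-SVP, in electronic energy, raises the barrier, counted from the separated molecules, by 2.4 kcal/mol. Going from the gas phase to the SMD (solvation model based on density) continuum model of acetonitrile at B3LYP-D3(BJ)/def2-SVP, in electronic energy, raises the barrier, counted from the separated molecules, by 3.4 kcal/mol.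

How high, then, is the barrier? Level after level on the same structures (the saddle point and the minima on both sides, from B3LYP-D3(BJ)/def2-SVP), the barrier in electronic energy above the separated molecules in the gas phase reads 9.0 kcal/mol at B3LYP-D3(BJ)/def2-SVP, 13.9 kcal/mol at B3LYP/6-31G(d), 14.9 kcal/mol at M06-2X/6-311+G(d,p), 16.9 kcal/mol at M06-2X/def2-TZVP and 14.0 kcal/mol at ωB97M-V/def2-TZVP. The blind forecast of 14.0 kcal/mol for the barrier in electronic energy above the separated molecules at ωB97M-V/def2-TZVP//B3LYP-D3(BJ)/def2-SVP in the gas phase came out exactly right, which counts as a hit.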